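`C[N-:3][N+:1]#[C:6]C(F)(F)F.CC(=O)O[CH:7]=[CH2:8]`

Two bonds have to be made in this case, C6-C8 and N3-C7, and none is broken outright. The first partner, `C[N-:3][N+:1]#[C:6]C(F)(F)F`, carries a formally negative nitrogen N3 with a methyl group, a formally positive nitrogen N1, and a carbon C6 that bears the trifluoromethyl group. The second partner, `CC(=O)O[CH:7]=[CH2:8]`, is an alkene in which C7 bears the acetoxy group and C8 is the unsubstituted methylene end. In the product, `CC(=O)O[C@@H:7]1[N:3](C)[N:1]=[C:6](C(F)(F)F)[CH2:8]1`, these atoms have become members of a ring of five atoms as drawn. As drawn, C6-N1 drops to a double bond. C8-C7 drops to a single bond. The whole change reads `C[N-:3][N+:1]#[C:6]C(F)(F)F.CC(=O)O[CH:7]=[CH2:8]>>CC(=O)O[C@@H:7]1[N:3](C)[N:1]=[C:6](C(F)(F)F)[CH2:8]1`.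

The reacting atoms at the saddle point form a ring of five atoms, with three atoms from one partner and two from the other. The drawn structures leave several matters open. Where on the path does the transition state lie? How high is it? Do the two new bonds close together, or one after the other?

Two conventions are needed for what comes next. Throughout, the level is B3LYP-D3(BJ)/def2-SVP in the gas phase and the energies are given in electronic energy, unless something else is named; a barrier is counted from the complex of the two partners. In addition, by bond order is meant the Wiberg bond order in the IAO basis, by charge the IAO charge.

The place to look at is the top of the energy profile, and there the two contacts between the partners: the carbon-carbon contact at the methylene end and the nitrogen-carbon contact at the acetoxy-bearing carbon. In the calculation, at 28% of the stretch of the path in which the bonds change the electronic energy at B3LYP-D3(BJ)/def2-SVP in the gas phase is 8.0 kcal/mol above the complex of the two partners, with C6-C8 at 2.30 Å (bond order 0.24), N3-C7 at 2.55 Å (0.16). On the position of this point, judged by how far the bond changes have come, the transition state is early.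

The height of the profile comes out as a barrier of 8.0 kcal/mol in electronic energy above the complex of the two partners at B3LYP-D3(BJ)/def2-SVP in the gas phase. A single-point refinement on the same geometry yields a barrier of 10.8 kcal/mol in electronic energy above the complex of the two partners at ωB97M-V/def2-TZVP//B3LYP-D3(BJ)/def2-SVP in the gas phase. Both values refer to one and the same optimised structure, and what they describe is a model of the gas-phase encounter of the two partners, nothing beyond it.

Past the saddle point the interest shifts to the product end of the path. The quantities to inspect there are again the two lengths and the two bond orders, and the energy relative to the starting complex. The computed path shows that at 98% of the stretch of the path in which the bonds change the electronic energy at B3LYP-D3(BJ)/def2-SVP in the gas phase is 48.0 kcal/mol below the complex of the two partners, with C6-C8 at 1.52 Å (bond order 0.99), N3-C7 at 1.64 Å (0.89).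

There remains the question of sequence. Regarding the overall form of the change, along the path the bonds change in one stage. Within that form, along the path N3-C7 lags behind C6-C8.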